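Which groups sit at the reacting atoms? In the nitrile ylide `c1ccc([C:4]#[N+:9][CH2-:6])cc1`, a phenyl group sits on C4, and N9 stands between C4 and C6. C6 is a methylene end: it carries two hydrogens and is otherwise bonded to N9 alone. The formal charges lie at that end of the molecule, the positive one on N9 and the negative one on C6. In the alkyne `c1coc([C:3]#[CH:7])c1`, C3 carries a furan ring, joined through the ring carbon next to the furan oxygen, and C7 carries one hydrogen.

What does the step join? The reaction as drawn is `c1ccc([C:4]#[N+:9][CH2-:6])cc1.c1coc([C:3]#[CH:7])c1>>c1ccc([C:4]2=[N:9][CH2:6][C:3](c3ccco3)=[CH:7]2)cc1`. The step drawn here, read from left to right, is a 1,3-dipolar cycloaddition of a nitrile ylide to an alkyne.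

Which new bonds does that take? Two bonds form, and none breaks. C4-C7 forms between the carbon that bears the phenyl group and the alkyne carbon that bears the hydrogen. C6-C3 forms between the methylene end and the alkyne carbon that bears the furan ring.

What becomes of the alkyne? C7-C3, drawn as a triple bond in the alkyne, is drawn as a double bond in the product. C3 keeps its furan ring and C7 keeps its hydrogen.

What does the product look like? The structure `[CH:7]1=[C:3](c2ccco2)[CH2:6][N:9]=[C:4]1c1ccccc1` holds a five-membered ring of four carbons and one nitrogen. Going round it, the atoms run C4, C7, C3, C6, N9 and back to C4. N9 is drawn with a double bond to C4 and a single bond to C6, and the product carries no formal charges.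

Where do the groups stand now? The phenyl group is still on C4, which has N9 and C7 as its neighbours in the ring. The furan ring is still on C3, which has C7 and C6 as its neighbours in the ring. C6 is still a methylene group, now placed between N9 and C3. Every atom of the two reactants stands in the product, and the phenyl and furan rings are drawn alike on both sides.

How far a bond has come means the share that it has made of its change in Wiberg bond order between the path's two ends; energies are electronic, at B3LYP-D3(BJ)/def2-SVP, in the gas phase, counted from the complex of the two partners. The step has a barrier of 7.9 kcal/mol and a reaction energy of -92.0 kcal/mol. At the saddle point C4-C7 measures 2.44 Å (bond order 0.21) and C6-C3 measures 2.61 Å (bond order 0.16).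

There the two forming bonds have come 17% of their way on the mean; in its class, 207 steps computed alike, the median is 19% and eight of ten lie between 16% and 20%: this step lies at the lower edge of that span, within a point of its end. Up to a reaction energy of -86.8 kcal/mol, their median, these steps make up the more downhill half, with saddle points at a median of 18%; the other half at 19%: within a point of each other: in this class the two halves do not part; this step is of the more downhill half. Three classes computed alike, in the order of their median reaction energies, each with that median and with the median of how far the bonds have come at its saddle points: this step's class, 207 steps: -86.8 kcal/mol, 19%; a 1,3-dipolar cycloaddition of a diazo compound to a thiocarbonyl group, 64 steps: -21.1 kcal/mol, 32%; a five-centre loss of nitrous acid from a nitroalkane, 46 steps: +17.8 kcal/mol, 61%. In this step's class the bonds have come within 3 points of the class's median in eight of ten or more of the steps: so much to allow for on a next step of the class.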